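`CC(C)(C)O[C:7]1=[CH:2][S:3][C@H:8]1C`

If the tert-butoxy group on C7 of `CC(C)(C)O[C:7]1=[CH:2][S:3][C@H:8]1C` is exchanged for the 4-methoxyphenyl group of `COc1ccc([C:7]2=[CH:2][S:3][C@@H:8]2C)cc1`, how far does the barrier to opening the ring move?

Start with what the drawing settles. For the tert-butoxy member, the step is `CC(C)(C)O[C:7]1=[CH:2][S:3][C@H:8]1C>>CC(C)(C)O/[C:7](=[CH:8]\C)[CH:2]=[S:3]`. The ring as drawn has four atoms, one of them sulfur. S3-C8 breaks. C2-C7 drops to a single bond, while C7-C8 and S3-C2 each rise to a double bond, and an open chain with a carbon-sulfur double bond at its end results.

Now the place of the change. The varied group stands on C7. C7 is no end of the bond that breaks, but it is bonded to C8, which is one, and the two ring bonds at C7 both change their drawn order. The methyl group on C8 is common to both members.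

Three things have to be known, and the drawing supplies none of them. Does the group alter the barrier, and by how much? How far has S3-C8 come at each transition state? Where does each step end?

Energies need their terms fixed. Unless something else is named, an energy here is an electronic energy at ωB97M-V/def2-TZVP on geometries from B3LYP-D3(BJ)/def2-SVP in the gas phase and a barrier is counted from the reactant at its lowest located minimum. On the size of the effect, from the 4-methoxyphenyl member to the tert-butoxy member the barrier in electronic energy above the reactant at its lowest located minimum at ωB97M-V/def2-TZVP//B3LYP-D3(BJ)/def2-SVP in the gas phase goes up by 1.3 kcal/mol, from 27.7 kcal/mol to 29.0 kcal/mol.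

A barrier alone leaves the transition states unseen. What of the bond that breaks? Any statement on its progress needs a defined measure, and here the bond orders are of Wiberg's kind, in the IAO basis, at B3LYP-D3(BJ)/def2-SVP. For this bond, the share of its change in bond order that S3-C8 has made at the transition state of the 4-methoxyphenyl member, 49%, and that at the transition state of the tert-butoxy member, 48%, are about the same. A share needs a frame: where on the path do these saddle points stand? In the calculation, the transition state is central in both members.

The far end of the path still has to be checked: the open chains `C/C=C(/C=S)c1ccc(OC)cc1` and `C/C=C(/C=S)OC(C)(C)C`. How do they stand against their reactants? The reaction energy in electronic energy between the reactant and the product, each at its lowest located minimum at ωB97M-V/def2-TZVP//B3LYP-D3(BJ)/def2-SVP in the gas phase for the 4-methoxyphenyl member, -0.1 kcal/mol, and that for the tert-butoxy member, -0.2 kcal/mol, are about the same.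

One check remains: what do the barriers come to at the level that supplied the geometries? The barrier in electronic energy above the reactant at its lowest located minimum at B3LYP-D3(BJ)/def2-SVP in the gas phase for the 4-methoxyphenyl member, 22.3 kcal/mol, and that for the tert-butoxy member, 22.7 kcal/mol, are about the same.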